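Notes to self on this rearrangement, `C1COC([C@H:5]([O:2][CH:4]=[CH2:3])[CH:1]=[CH2:8])O1>>C1COC(/[CH:5]=[CH:1]/[CH2:8][CH2:3][CH:4]=[O:2])O1`. Start with what is drawn. C5 is the busy carbon: it carries the ether oxygen O2, the vinyl group made of C1 and C8, and the acetal carbon of a five-membered dioxolane ring. O2 is bonded on its other side to C4, and C4 is doubly bonded to the terminal methylene C3. So the chain C3, C4, O2, C5, C1, C8 is an allyl vinyl ether. C3-C8 forms and O2-C5 breaks. C4-O2 rises to a double bond, which gives the aldehyde, and C5-C1 rises to a double bond, which gives the trans alkene next to the acetal. C3-C4 drops to a single bond, and C1-C8 drops to a single bond. At the transition state the six reacting atoms form a ring, and its shape is a boat.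

The forecaster reasoned that a boat would lie above the corresponding chair because of eclipsing across the forming and breaking bonds. It reasoned that the oxygen-bearing substituent on C5 should help the allyl part a little, and that the boat penalty would outweigh this. For the reaction energy, the forecaster argued that trading a carbon-carbon double bond for a carbonyl should release a good deal of energy. The internal alkene was expected to add some stabilisation, and the forecaster thought that a lost interaction between ether oxygen and acetal carbon would take part of it back.

Convention for everything that comes next: unless something else is named, an energy here is an electronic energy at ωB97M-V/def2-TZVP on geometries from B3LYP-D3(BJ)/def2-SVP in the gas phase, and a barrier is counted from the reactant at its lowest located minimum. For the boat saddle point the calculation gives a barrier in electronic energy above the reactant at its lowest located minimum at ωB97M-V/def2-TZVP//B3LYP-D3(BJ)/def2-SVP in the gas phase that comes to 36.5 kcal/mol. The blind forecast of 32.0 kcal/mol for the barrier in electronic energy above the reactant at its lowest located minimum at ωB97M-V/def2-TZVP//B3LYP-D3(BJ)/def2-SVP in the gas phase was 4.5 kcal/mol too low. On the energy balance of the two sides: the blind forecast of -18.0 kcal/mol for the reaction energy in electronic energy between the separate, relaxed molecules of the two sides at ωB97M-V/def2-TZVP//B3LYP-D3(BJ)/def2-SVP in the gas phase was 0.6 kcal/mol too low, which counts as a hit.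

Now the starting point of the count. Counting from the path's own end point, I get a barrier in electronic energy above the minimum at the reactant end of the path at ωB97M-V/def2-TZVP//B3LYP-D3(BJ)/def2-SVP in the gas phase that comes to 36.5 kcal/mol.

Next, the level of theory on fixed geometries: with the saddle point and the minima on both sides kept as optimised at B3LYP-D3(BJ)/def2-SVP, the barrier in electronic energy above the reactant at its lowest located minimum in the gas phase comes to 29.3 kcal/mol at B3LYP-D3(BJ)/def2-SVP, 28.2 kcal/mol at B3LYP-D3(BJ)/6-31G(d), 32.0 kcal/mol at PBE0-D3(BJ)/def2-TZVP, 36.2 kcal/mol at ωB97X-D/def2-TZVP and 36.5 kcal/mol at ωB97M-V/def2-TZVP. Against the geometry's own level, in electronic energy in the gas phase, the change from B3LYP-D3(BJ)/def2-SVP to ωB97X-D/def2-TZVP//B3LYP-D3(BJ)/def2-SVP raises the barrier, counted from the reactant at its lowest located minimum, by 6.9 kcal/mol. For the other hybrid, in electronic energy in the gas phase, the change from B3LYP-D3(BJ)/def2-SVP to PBE0-D3(BJ)/def2-TZVP//B3LYP-D3(BJ)/def2-SVP raises the barrier, counted from the reactant at its lowest located minimum, by 2.7 kcal/mol. With the other small basis, in electronic energy in the gas phase, the change from B3LYP-D3(BJ)/def2-SVP to B3LYP-D3(BJ)/6-31G(d)//B3LYP-D3(BJ)/def2-SVP lowers the barrier, counted from the reactant at its lowest located minimum, by 1.1 kcal/mol.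

Finally the media. For the polar one, going from the gas phase to the SMD (solvation model based on density) continuum model of acetonitrile at B3LYP-D3(BJ)/def2-SVP, in electronic energy, moves the barrier, counted from the reactant at its lowest located minimum, by 0.7 kcal/mol, which counts as about the same. For the other, going from the gas phase to the SMD (solvation model based on density) continuum model of toluene at B3LYP-D3(BJ)/def2-SVP, in electronic energy, moves the barrier, counted from the reactant at its lowest located minimum, by 0.7 kcal/mol, which counts as about the same.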